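The forecaster had the drawn structures, the bonds that change, the level and the medium to go on, and no number from the calculation. The drawing is this: `[C@H]1([C@H](O[C@H]([C@@H]([C@H]1O)O)Oc1c(c(c2c(c1)oc(-c1[c:9](O)[cH:7][cH:3]cc1)cc2=O)O)O)C(O)=O)O.F[C:5](F)F>>Oc1c(O)c(cc2c1c(=O)cc(C1[C:9](O)[C@H:7]([C:5](F)(F)F)[CH:3]=CC=1)o2)O[C@H]1[C@@H]([C@H]([C@@H]([C@@H](C(O)=O)O1)O)O)O`. The drawing shows an addition of a small carbon radical to a carbon of a six-membered aromatic ring.

On the left, the substrate carries a hydroxyl group on C9, and C7 next to it bears a hydrogen. The trifluoromethyl radical has its unpaired electron on C5. On the right, C7-C5 forms, C7 holds both a hydrogen and the trifluoromethyl group, C7-C9 and C3-C7 drop to single bonds, and the radical centre is drawn on C9.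

The forecaster pictured the trifluoromethyl radical as strongly electrophilic and very reactive. It reasoned that the hydroxyl group on C9 would push electron density into the ring and activate C7. Polar charge transfer from the ring to the radical should help the transition state as well. The electronic barrier should therefore be small. The forecaster reasoned that the free energy barrier would come mainly from bringing two separate species together, with the loss of translational and rotational entropy. It expected a strong new carbon-carbon bond and an early transition state. The forming C7-C5 bond should therefore be long at that transition state, beyond its final length.

Now to the calculation. The measure is gas-phase free energy (low modes after Grimme, at 298 K and 1 atm), from the separate molecules. Both geometries and energies rest on a neural network potential, OrbMol v2.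

Across the step as drawn, the calculation arrives at a reaction energy of -9.7 kcal/mol, between the isolated, relaxed molecules of the two sides. The step has to clear a 15.2 kcal/mol barrier, and the blind forecast of 10.5 kcal/mol for the barrier turned out 4.7 kcal/mol too low. The barrier belongs to a single initial conformer.

Next, the geometry around C7. The ring shows C7-C9 of length 1.39 Å at the path's start and C3-C7 at 1.38 Å at the path's start. The same two bonds show C7-C9 at 1.41 Å in the transition state and C3-C7 at 1.41 Å at the transition state. Then come C7-C9 at 1.50 Å at the product end of the path and C3-C7 at 1.50 Å at the path's product end.

Now the bond that joins C5 to the ring. The computed structure shows a C7-C5 distance of 1.53 Å at the path's product end. Next comes C7-C5 at 2.21 Å at the saddle point, and the forecast of 2.32 Å for C7-C5 turned out 0.11 Å too long. The potential mimics ωB97M-V with def2-TZVPD. To match DFT on steps of this kind, the energy of the separated reactants was raised by four tenths of a kcal/mol.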